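The azide `CC(C)[N:8]=[N+:5]=[N-:7]` carries an isopropyl group on N8; N5 is the central nitrogen with the formal positive charge, and N7 is the terminal nitrogen with the formal negative charge. The alkene `[CH2:1]=[C:4](C)[N+](=O)[O-]` has an unsubstituted methylene end, C1, and a carbon C4 that bears both a methyl group and a nitro group.

What has to happen for `CC(C)[N:8]1[CH2:1][C@:4](C)([N+](=O)[O-])[N:7]=[N:5]1` to result? N8-C1 forms and N7-C4 forms, both in the same step. C1-C4 drops to a single bond, and so does N8-N5. The reacting atoms N8, N5, N7, C4 and C1 form a ring of five atoms at the transition state. The substituted nitrogen ends up next to the methylene carbon, and the terminal nitrogen is joined to the carbon with the nitro group.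

How high does the saddle point lie, and how far does the answer depend on the way it is evaluated? A convention comes before any energy: the level is ωB97M-V/def2-TZVP//B3LYP-D3(BJ)/def2-SVP in the gas phase and the energies are given in electronic energy, unless something else is named; a barrier is counted from the separated molecules.

Under that convention the cycloaddition has a barrier of 14.7 kcal/mol in electronic energy above the separated molecules at ωB97M-V/def2-TZVP//B3LYP-D3(BJ)/def2-SVP in the gas phase.

What do other levels make of the same structures? Side by side, on the geometries optimised at B3LYP-D3(BJ)/def2-SVP, the saddle point's and those of the minima on both sides, the barrier in electronic energy above the separated molecules in the gas phase comes to 8.8 kcal/mol at B3LYP-D3(BJ)/def2-SVP, 8.3 kcal/mol at B3LYP-D3(BJ)/6-31G(d), 11.4 kcal/mol at M06-2X/6-31G(d), 12.2 kcal/mol at ωB97X-D/def2-SVP and 14.7 kcal/mol at ωB97M-V/def2-TZVP.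

How does each stand against the level that supplied the geometries? With the other basis set, set against B3LYP-D3(BJ)/def2-SVP, B3LYP-D3(BJ)/6-31G(d)//B3LYP-D3(BJ)/def2-SVP moves the barrier, counted from the separated molecules, by 0.5 kcal/mol, which counts as about the same, both in electronic energy in the gas phase. For the next functional, set against B3LYP-D3(BJ)/def2-SVP, M06-2X/6-31G(d)//B3LYP-D3(BJ)/def2-SVP raises the barrier, counted from the separated molecules, by 2.5 kcal/mol, both in electronic energy in the gas phase. For the range-separated one, set against B3LYP-D3(BJ)/def2-SVP, ωB97X-D/def2-SVP//B3LYP-D3(BJ)/def2-SVP raises the barrier, counted from the separated molecules, by 3.4 kcal/mol, both in electronic energy in the gas phase.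

What does a surrounding medium do to the saddle point of these two molecules with their formal charges? The calculation finds that going from the gas phase to a conductor-like polarizable continuum model of toluene at B3LYP-D3(BJ)/def2-SVP, in electronic energy, moves the barrier, counted from the separated molecules, by 0.6 kcal/mol, which counts as about the same. Next, going from the gas phase to the SMD (solvation model based on density) continuum model of toluene at B3LYP-D3(BJ)/def2-SVP, in electronic energy, moves the barrier, counted from the separated molecules, by 0.4 kcal/mol, which counts as about the same.

And what of the other solvent? There, going from the gas phase to a conductor-like polarizable continuum model of acetonitrile at B3LYP-D3(BJ)/def2-SVP, in electronic energy, moves the barrier, counted from the separated molecules, by 0.8 kcal/mol, which counts as about the same. Finally, going from the gas phase to the SMD (solvation model based on density) continuum model of acetonitrile at B3LYP-D3(BJ)/def2-SVP, in electronic energy, moves the barrier, counted from the separated molecules, by 0.4 kcal/mol, which counts as about the same.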